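`C/[N:8]=[C:2](\C(F)(F)F)[N:3]=[N+:6]=[N-:1]>>C[n:8]1[c:2](C(F)(F)F)[n:3][n:6][n:1]1`

`COc1ccc(/[C:2](=[N:8]\C)[N:3]=[N+:6]=[N-:1])cc1>>COc1ccc(-[c:2]2[n:8](C)[n:1][n:6][n:3]2)cc1`

The two reactions drawn here belong to one class: read from left to right, each is an azide-tetrazole ring closure.

One group is swapped between the two structures: the trifluoromethyl member carries a trifluoromethyl group on C2, and the 4-methoxyphenyl member carries a benzene ring there, joined through one ring carbon, with a methoxy group para to that carbon. Everything else in the two starting molecules is the same. Each is an imidoyl azide: C2 is double-bonded to N8, N8 bears a methyl group, and C2 also holds the azide chain through N3, running on through N6 to N1. In both reactions the new bond is N8-N1, which joins the end of the azide chain to the methyl-bearing nitrogen, and no drawn bond breaks. C2-N3 gains double-bond character and N8-C2 drops to a single bond. The changed group stands on C2, next to N8, which is one end of the new bond. The bond from C2 to the group stays as drawn. Each product holds a five-membered tetrazole ring of four nitrogens and one carbon. The methyl group stays on N8, and the changed group stays on C2.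

The geometries come from B3LYP-D3(BJ)/def2-SVP for both kinds of energy, the harmonic frequencies from the same level; which barrier is the lower is said only for gaps over 1.0 kcal/mol; every barrier below is computed at B3LYP-D3(BJ)/def2-SVP in the gas phase; the two barriers have the same kind of zero: the reactant at its lowest located minimum; the free energies are for 298.15 K, each molecule taken as an ideal gas at 1 atm.

The barriers in electronic energy are 14.6 kcal/mol for the trifluoromethyl member and 12.8 kcal/mol for the 4-methoxyphenyl member, a gap of 1.8 kcal/mol with the 4-methoxyphenyl member as the lower.

In free energy the calculation gives 14.6 kcal/mol for the trifluoromethyl member and 13.0 kcal/mol for the 4-methoxyphenyl member; between the two lies a gap of 1.6 kcal/mol, the 4-methoxyphenyl member being the lower.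

The change from electronic energy to free energy moves the trifluoromethyl member's barrier by 0.0 kcal/mol and the 4-methoxyphenyl member's by +0.2 kcal/mol; the 4-methoxyphenyl member's barrier less the trifluoromethyl member's makes a gap of -1.8 kcal/mol before the change and of -1.6 kcal/mol after, a move of 0.2 kcal/mol.

For the 424 pairs counted in this class, which 368 reactions make up, by size, the median move is 0.3 kcal/mol for a barrier and 0.1 kcal/mol for a gap, and eight gaps of ten move by 0.3 kcal/mol or less; among the 82 pairs with a called gap in electronic energy the order is the same in free energy for 79, the other way round for none and too close to call for 3; this pair is among those counted.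

Turning to a further pair of the class, the gap in free energy is usually found within 0.3 kcal/mol of the gap in electronic energy; the barriers themselves move at least twice as far: 0.3 kcal/mol in the median against 0.1 kcal/mol; these numbers leave aside how near the harmonic treatment comes to the truth.

For this pair the gap's move is 0.2 kcal/mol: within the 0.3 kcal/mol that covers eight cases of ten; the order of the two holds, with the 4-methoxyphenyl member the lower in electronic energy as in free energy.

How often such an estimate holds was counted on some computed cases of the class; for further cases it may hold less often.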